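Seeing `C[CH:5]=[N+:3]=[N-:9].CO[C:4](C)=[CH2:8]>>CO[C@:4]1(C)[N:9]=[N:3][C@H:5](C)[CH2:8]1`, the forecaster thought that a diazo compound should pair best with an electron-poor alkene, and that the methoxy and methyl groups on C4 would make this alkene electron-rich. The step drawn here, read from left to right, is a 1,3-dipolar cycloaddition of a diazo compound to an alkene. Partner A is `C[CH:5]=[N+:3]=[N-:9]`, which bears N3, C5 and N9, and partner B is `[CH2:8]=[C:4](C)OC`, which bears C4 and C8.

Let us read the board together. C5 carries a hydrogen and a methyl group, and N3 stands in the middle of the diazo unit with N9 at its end. C4 carries the methoxy group and a methyl group, and C8 is the methylene end of the alkene. Two bonds form, C5-C8 and N9-C4. They close a ring of five atoms: C5, C8, C4, N9 and N3. In the product C5-N3 drops to a single bond, and C8-C4 drops to a single bond.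

The forecaster reasoned that the frontier orbitals would match poorly. It expected that poor match to push the barrier up. It also expected the methyl group on C5 and the two groups on C4 to add further cost. The forecaster reasoned that C8 would carry the largest coefficient and the highest electron density. The forecaster thought that C5 would reach for C8 as the nucleophilic end of the dipole. C5-C8 should be the shorter of the two forming bonds, because the carbon end should lead the attack. The forecaster argued that N9-C4 would stay longer because nitrogen should lag electronically and the groups on C4 should stand in its way. The forecaster concluded that the ring would be only partly formed at a central transition state.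

Now we put the calculation on the board and begin at the saddle point, which has a single imaginary frequency of 478i cm-1. How do the two new bonds share that motion? C5-C8 makes up 67% of the stretching of the two forming bonds in the imaginary mode, and N9-C4 makes up 33% of the stretching of the two forming bonds in the imaginary mode.

Next we look at the geometry of the optimised structure, which has C5-C8 measuring 2.22 Å at the transition state. The forecast of 2.20 Å for C5-C8 was 0.02 Å too short, which counts as a hit. On the nitrogen side of the ring we find N9-C4 measuring 2.40 Å. The forecast of 2.50 Å for N9-C4 was 0.10 Å too long, which counts as a hit. For scale, the ring of the product has C5-C8 measuring 1.53 Å at the product end of the path and N9-C4 measuring 1.51 Å.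

How far have the bonds come? Before we answer, note that the charges are IAO charges and the bond orders are of Wiberg's kind, in the IAO basis, at B3LYP-D3(BJ)/def2-SVP. The saddle point has C5-C8 with a bond order of 0.35 at the transition state and N9-C4 with a bond order of 0.24. Among the bonds already present in the partners we read C5-N3 with a bond order of 1.29, C8-C4 with a bond order of 1.53 and N3-N9 with a bond order of 2.23. C5-C8 has covered 35% of the way to its product bond order, and N9-C4 has covered 26% of the way to its product bond order. The two forming bonds have made 30% of their change in bond order on average. The blind forecast that the transition state would be central does not hold: this is an early transition state. Along the path the bonds change in one stage.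

What passes between the partners at this point? Partner A has given up 0.03 e of charge at the transition state, and partner B has taken up 0.03 e of charge at the transition state. On the frontier orbitals themselves, the gap from the HOMO of partner B to the LUMO of partner A at B3LYP-D3(BJ)/def2-SVP, 4.8 eV, is smaller than the gap from the HOMO of partner A to the LUMO of partner B at B3LYP-D3(BJ)/def2-SVP, 6.5 eV.

Energies come next, and unless the sentence names something else, read every energy as electronic energy at ωB97M-V/def2-TZVP on geometries from B3LYP-D3(BJ)/def2-SVP in the gas phase and every barrier as measured from the separated molecules. What does it cost to bend the partners into this shape? The electronic distortion energy of partner B at B3LYP-D3(BJ)/def2-SVP in the gas phase, 11.8 kcal/mol, is smaller than that of partner A, 18.8 kcal/mol. Between the bent partners the calculation has an electronic interaction energy of -14.1 kcal/mol between the two distorted partners at the transition state at B3LYP-D3(BJ)/def2-SVP in the gas phase. The 18.8 kcal/mol of electronic energy to distort partner A, the 11.8 kcal/mol of electronic energy to distort partner B and the electronic interaction energy of -14.1 kcal/mol between them add up to the barrier of 16.5 kcal/mol in electronic energy above the separated molecules at B3LYP-D3(BJ)/def2-SVP in the gas phase.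

For the step as a whole we write down a reaction energy that comes to -38.8 kcal/mol in electronic energy between the separate, relaxed molecules of the two sides at ωB97M-V/def2-TZVP//B3LYP-D3(BJ)/def2-SVP in the gas phase. We try a continuum medium on the saddle point as well. Going from the gas phase to the SMD (solvation model based on density) continuum model of acetonitrile at B3LYP-D3(BJ)/def2-SVP, in electronic energy, moves the barrier, counted from the separated molecules, by 0.2 kcal/mol: the two values count as about the same.

That leaves the height of the climb across the methods on our board. One set of structures, the saddle point and the minima on both sides as optimised at B3LYP-D3(BJ)/def2-SVP, gives a barrier in electronic energy above the separated molecules in the gas phase of 16.5 kcal/mol at B3LYP-D3(BJ)/def2-SVP, 19.1 kcal/mol at B3LYP-D3(BJ)/def2-TZVP, 16.6 kcal/mol at PBE0-D3(BJ)/def2-SVP, 20.0 kcal/mol at ωB97X-D/def2-SVP and 20.8 kcal/mol at ωB97M-V/def2-TZVP. The blind forecast of 17.0 kcal/mol for the barrier in electronic energy above the separated molecules at ωB97M-V/def2-TZVP//B3LYP-D3(BJ)/def2-SVP in the gas phase was 3.8 kcal/mol too low.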